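Two new bonds have to be made in `c1cncc([C:9]([CH:3]=[C:1]=[O:7])=[O:2])c1.FC(F)(F)[CH:6]=[O:10]>>FC(F)(F)[C@@H:6]1[O:2][C:9](c2cccnc2)=[CH:3][C:1](=[O:7])[O:10]1`, O2-C6 and C1-O10, and three double bonds have to give way to single bonds, O2-C9, C3-C1 and C6-O10. The step drawn here, read from left to right, is a [4+2] cycloaddition of an alpha-oxoketene with a carbonyl compound to a 1,3-dioxin-4-one.

The molecule on the left, `[O:7]=[C:1]=[CH:3][C:9](=[O:2])c1cccnc1`, holds its ketene unit in the atoms C3, C1 and O7: C3 bears one hydrogen and is double-bonded to C1, and C1 is double-bonded to O7. C3 is also bonded to the ketone carbon C9, whose carbonyl oxygen is O2. C9 bears a pyridine ring, joined through a ring carbon with one further ring carbon between it and the ring nitrogen. The atoms O2, C9, C3 and C1 make a chain of four, with the ketone oxygen at one end and the central ketene carbon at the other. The second molecule, `[O:10]=[CH:6]C(F)(F)F`, is trifluoroacetaldehyde: its carbonyl carbon C6 bears one hydrogen and a trifluoromethyl group, and its carbonyl oxygen is O10. These two atoms bridge the ends of the chain, O2 bonding to C6 and O10 bonding to C1. Within the chain, C9-C3 rises to a double bond. New in `[O:7]=[C:1]1[CH:3]=[C:9](c2cccnc2)[O:2][C@@H:6](C(F)(F)F)[O:10]1` is a six-membered ring of C6, O2, C9, C3, C1 and O10. C6 now bears the ring oxygens O2 and O10, its hydrogen and the trifluoromethyl group, and it is a stereocentre, drawn in one configuration. C9 bears the pyridine ring, and C1 bears O7 as a carbonyl oxygen and the ring oxygen O10.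

Geometries from B3LYP-D3(BJ)/def2-SVP; on them electronic energies in the gas phase, barriers from the complex of the two partners. At B3LYP-D3(BJ)/def2-SVP the saddle point lies 3.1 kcal/mol below the separated molecules and above the complex to which they first bind, 9.9 kcal/mol below them: the barriers here count from that complex. The depth of the complex is no sharp number here: in a double-zeta basis close partners borrow each other's basis functions, and that lowers both the complex and the transition state by a few kcal/mol against the separated molecules. The barrier of this step: 6.8 kcal/mol at B3LYP-D3(BJ)/def2-SVP; 7.8 kcal/mol at B3LYP-D3(BJ)/def2-TZVP; the move, +1.0 kcal/mol. Eight of ten of the 248 steps of its class computed alike show a move between +0.8 kcal/mol and +2.4 kcal/mol, with a median of +1.7 kcal/mol: this step lies inside that span. What to allow for on a next step of this class computed alike: 0.9 kcal/mol around the barrier at B3LYP-D3(BJ)/def2-SVP with the class's median added, as in eight of ten or more of these steps. This step's own sum, 8.5 kcal/mol, misses its barrier at B3LYP-D3(BJ)/def2-TZVP by 0.7 kcal/mol: within the allowance; without the median added the miss is 1.0 kcal/mol; this step is one of the 248 steps counted.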